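Which bonds change in `c1ccc(C[C@@H:6]2[CH:7]=[CH:1][CH2:9]2)cc1>>c1ccc(C/[CH:6]=[CH:7]\[CH:1]=[CH2:9])cc1`, and how high is the barrier of this step? C6-C9 breaks, C6-C7 rises to a double bond, C1-C9 rises to a double bond, and C7-C1 drops to a single bond. The step drawn here, read from left to right, is an electrocyclic ring opening of a cyclobutene.

The reactant is a cyclobutene with one substituent. Its ring has four carbon atoms, in the drawn sequence C6, C7, C1, C9. The ring double bond lies between C7 and C1, and each of these two atoms carries one hydrogen. C9 is a methylene group, bonded to C1 on one side and to C6 on the other. C6 is the substituted ring carbon: it carries one hydrogen and a benzyl group, whose methylene carbon links it to an unsubstituted phenyl ring, and it is drawn as a stereocentre with one defined configuration. The benzyl group stands outside the set of changing bonds and is drawn alike on both sides of the arrow.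

The product is an open-chain diene, and the four former ring atoms now form the chain C6, C7, C1, C9. C6 bears one hydrogen and the benzyl group and is no longer a stereocentre, and C9 is a methylene end with two hydrogens. The new double bond at C6 is drawn cis, with the benzyl group and C1 on the same side.

Geometries from B3LYP-D3(BJ)/def2-SVP; on them electronic energies in the gas phase, barriers from the reactant at its lowest located minimum. 38.5 kcal/mol at B3LYP-D3(BJ)/def2-SVP, 36.5 kcal/mol at B3LYP-D3(BJ)/def2-TZVP: this step's barrier moves by -2.0 kcal/mol between the two. Over 208 steps of the class, computed alike, that change has a median of -2.1 kcal/mol; its middle eight tenths run from -2.4 kcal/mol to -1.6 kcal/mol: this step lies inside that span. What to allow for on a next step of this class computed alike: 0.5 kcal/mol around the barrier at B3LYP-D3(BJ)/def2-SVP with the class's median added, as in eight of ten or more of these steps. On this step itself 38.5 kcal/mol with the median added gives 36.4 kcal/mol, 0.1 kcal/mol from the 36.5 kcal/mol at B3LYP-D3(BJ)/def2-TZVP: within that allowance.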